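Question: for the step `O=C/[CH:7]=[CH:1]/c1ccco1.C[C:9](=[O:3])[O:5][OH:2]>>O=C[C@H:7]1[C@H:1](c2ccco2)[O:2]1.C[C:9]([OH:3])=[O:5]`, how high is the barrier at the level of the geometry, and what do the other levels give on the same structures?

Answer. Start with the groups next to the reacting atoms. In `O=C/[CH:7]=[CH:1]/c1ccco1` the atoms C7 and C1 are joined by a double bond drawn trans. C7 carries the aldehyde group and C1 carries the furan ring, a ring of five atoms with one oxygen. In `C[C:9](=[O:3])[O:5][OH:2]` the outer oxygen O2 bears H2 and is tied to O5, which is bound to the carbonyl carbon C9. This carbon also holds the carbonyl oxygen O3 and a methyl group.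

The products `O=C[C@H:7]1[C@H:1](c2ccco2)[O:2]1` and `C[C:9]([OH:3])=[O:5]` tell which bonds must change. O2 ends up bound to both alkene carbons, so C7-O2 forms and C1-O2 forms, and a ring of three atoms closes in the product. C7-C1 drops to a single bond. O2-O5 breaks and O2-H2 breaks, while H2-O3 forms. In the acid left behind, O5-C9 rises to a double bond and C9-O3 drops to a single bond, so the two oxygen atoms on C9 have exchanged their roles. The saddle point located for this step has the aldehyde carbonyl group s-trans to the reacting C7-C1 double bond, and its geometry was optimised at B3LYP-D3(BJ)/def2-SVP in the gas phase.

How high does this saddle point lie, and how much energy does the step set free? For what comes next, energies are given in electronic energy at B3LYP-D3(BJ)/def2-SVP in the gas phase, unless something else is named, and a barrier is counted from the separated molecules. The optimisation yields a barrier of 15.1 kcal/mol in electronic energy above the separated molecules at B3LYP-D3(BJ)/def2-SVP in the gas phase. Across the whole step it has a reaction energy of -37.3 kcal/mol in electronic energy between the separate, relaxed molecules of the two sides at B3LYP-D3(BJ)/def2-SVP in the gas phase.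

What do the other two levels return? Single points with the next one show a barrier of 29.7 kcal/mol in electronic energy above the separated molecules at M06-2X/6-31G(d)//B3LYP-D3(BJ)/def2-SVP in the gas phase, beside a reaction energy of -45.3 kcal/mol in electronic energy between the separate, relaxed molecules of the two sides at M06-2X/6-31G(d)//B3LYP-D3(BJ)/def2-SVP in the gas phase. As for the shift, set against B3LYP-D3(BJ)/def2-SVP, M06-2X/6-31G(d)//B3LYP-D3(BJ)/def2-SVP raises the barrier, counted from the separated molecules, by 14.6 kcal/mol, both in electronic energy in the gas phase. The remaining level has a barrier of 26.0 kcal/mol in electronic energy above the separated molecules at ωB97X-D/def2-SVP//B3LYP-D3(BJ)/def2-SVP in the gas phase, along with a reaction energy of -44.9 kcal/mol in electronic energy between the separate, relaxed molecules of the two sides at ωB97X-D/def2-SVP//B3LYP-D3(BJ)/def2-SVP in the gas phase. Set against B3LYP-D3(BJ)/def2-SVP, ωB97X-D/def2-SVP//B3LYP-D3(BJ)/def2-SVP raises the barrier, counted from the separated molecules, by 10.9 kcal/mol, both in electronic energy in the gas phase.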